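In `O=[C:5]1[CH:3]=[C:6](C(F)(F)F)[C@@H:7]1Cl` the carbon C5 bears the carbonyl oxygen, C3 bears one hydrogen and is doubly bonded to C6, and C6 bears the trifluoromethyl group. C7 is a saturated carbon with chlorine and hydrogen on it, and it is bonded to both C6 and C5. The reactant is a four-membered ring. The chlorine stands directly on a reacting atom, and the trifluoromethyl group stands on the neighbouring carbon C6.

One bond breaks in the opening of this ring, and that bond is C5-C7. In the same step C5-C3 rises to a double bond, C6-C7 rises to a double bond, and C3-C6 drops to a single bond. C5 ends up as the ketene carbon, and C7 ends up as the chlorine-bearing end of a new alkene. Both paths start from the same reactant and share this list of bond changes. They differ in the arrangement about the C6-C7 double bond: `O=[C:5]1[CH:3]=[C:6](C(F)(F)F)[C@@H:7]1Cl>>O=[C:5]=[CH:3]/[C:6](C(F)(F)F)=[CH:7]\Cl` is the E-alkene path, with the product `O=C=C/C(=C\Cl)C(F)(F)F`, and `O=[C:5]1[CH:3]=[C:6](C(F)(F)F)[C@@H:7]1Cl>>O=[C:5]=[CH:3]/[C:6](C(F)(F)F)=[CH:7]/Cl` is the Z-alkene path, with the product `O=C=C/C(=C/Cl)C(F)(F)F`.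

The forecaster reasoned that the two paths would differ in the sense in which C7 would turn during the ring opening. It pictured chlorine turning outward on the Z-alkene path and inward on the E-alkene path. Inward rotation should push the filled orbitals of chlorine into the occupied orbital of the breaking bond, and that contact should be repulsive. Outward rotation should keep the lone pairs clear, and it could let the empty antibonding orbital of the carbon-chlorine bond interact favourably. Inward chlorine would also be forced toward the developing ketene and, the forecaster mistakenly thought, toward the trifluoromethyl group, though it is the outward chlorine that ends up beside that group. The forecaster judged that the ring carbonyl would somewhat attenuate the effect of the substituent. It thought that the trifluoromethyl group on the non-rotating carbon would influence both paths alike. The forecaster expected that the Z-alkene path would have the lower barrier, and it guessed a definite gap between the two.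

The level is ωB97M-V/def2-TZVP//B3LYP-D3(BJ)/def2-SVP in the gas phase and the energies are given in electronic energy, unless something else is named; a barrier is counted from the reactant at its lowest located minimum. The blind forecast that the Z-alkene path would have the lower barrier holds: the barrier in electronic energy above the reactant at its lowest located minimum at ωB97M-V/def2-TZVP//B3LYP-D3(BJ)/def2-SVP in the gas phase on the E-alkene path, 34.4 kcal/mol, is higher than that on the Z-alkene path, 25.8 kcal/mol. As for the margin between the two paths, the blind forecast of 4.0 kcal/mol for the gap by which the Z-alkene path would lie below the other, both barriers taken in electronic energy above the reactant at its lowest located minimum at ωB97M-V/def2-TZVP//B3LYP-D3(BJ)/def2-SVP in the gas phase, came out 4.6 kcal/mol too small. In the calculation, the barrier in electronic energy above the reactant at its lowest located minimum at ωB97M-V/def2-TZVP//B3LYP-D3(BJ)/def2-SVP in the gas phase of the Z-alkene path lies 8.6 kcal/mol below that of the E-alkene path, and the Z-alkene path is favoured over the E-alkene path, of the paths computed.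

The saddle points themselves come next. On their place along the ring opening, the transition state is central in both paths. Charges are IAO charges and bond orders are Wiberg bond orders in the IAO basis, at B3LYP-D3(BJ)/def2-SVP. At the carbonyl carbon, the E-alkene transition state has a charge of 0.42 e on C5 at the E-alkene transition state, and the Z-alkene transition state has a charge of 0.40 e on C5 at the Z-alkene transition state. At the other end of the breaking bond, the charge on C7 at the E-alkene transition state, -0.24 e, and that at the Z-alkene transition state, -0.23 e, are about the same.

The end points of the two paths are the next question: the reaction energy in electronic energy between the separate, relaxed molecules of the two sides at ωB97M-V/def2-TZVP//B3LYP-D3(BJ)/def2-SVP in the gas phase on the Z-alkene path, -2.0 kcal/mol, is higher than that on the E-alkene path, -7.1 kcal/mol. For the same two transition states, the barrier in electronic energy above the reactant at its lowest located minimum at B3LYP-D3(BJ)/def2-SVP in the gas phase on the E-alkene path, 31.4 kcal/mol, is higher than that on the Z-alkene path, 22.2 kcal/mol.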